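Read the drawn structures before trusting any number. In `C[N:5]=[O:1].O[NH2:8]>>C[N:5]([OH:1])[NH:8]O` the nitroso compound `C[N:5]=[O:1]` meets `[NH2:8]O`; in the other reaction the same nitroso compound meets `C=C[NH2:8]`. The one thing changed is the group on N8: a hydroxy group in one member, a vinyl group in the other. N8 is itself a reacting atom. N5-N8 forms, O1-H8 forms, N8-H8 breaks, and the reacting atoms close a ring of four at the transition state. The changed group therefore sits directly on an atom that takes on one bond and gives up another.

What has to be known? How high is each barrier? How close have the two nitrogens come at each saddle point? How far has the hydrogen travelled?

An energy needs its convention stated: unless something else is named, an energy here is an electronic energy at ωB97M-V/def2-TZVP on geometries from B3LYP-D3(BJ)/def2-SVP in the gas phase, and a barrier is counted from the complex of the two partners. With that settled, going from the vinyl member to the hydroxy member lowers the barrier in electronic energy above the complex of the two partners at ωB97M-V/def2-TZVP//B3LYP-D3(BJ)/def2-SVP in the gas phase by 6.0 kcal/mol, from 45.4 kcal/mol to 39.4 kcal/mol.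

The group stands on N8. The bond to ask about next is N5-N8. In the optimised structures, N5-N8 at the transition state of the hydroxy member, 1.47 Å, is shorter than that bond at the transition state of the vinyl member, 1.62 Å. Then the hydrogen's arrival at oxygen: O1-H8 at the transition state of the vinyl member, 1.44 Å, is shorter than that bond at the transition state of the hydroxy member, 1.53 Å. What of its departure from nitrogen, and of the overall progress? To speak of progress a definition is needed: bond orders are Wiberg bond orders in the IAO basis, at B3LYP-D3(BJ)/def2-SVP. On that footing, the two members are about the same in the N8-H8 distance and the mean share of their change in bond order that the three forming and breaking bonds have made, all at the transition state.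

Which bond has come further within each member? For the hydroxy group, at the transition state of the hydroxy member, N5-N8 is further along than O1-H8, and at the transition state of the hydroxy member, N8-H8 and O1-H8 are about equally far along. For the vinyl group, at the transition state of the vinyl member, N5-N8 is further along than O1-H8, and at the transition state of the vinyl member, N8-H8 and O1-H8 are about equally far along. How evenly do the bonds change? By the computed bond orders, the synchronicity at the transition state of the hydroxy member, 0.60, is smaller than that at the transition state of the vinyl member, 0.71. As for the place on the path, the transition state is central in both members.

Where does each step end? Between the end points of the path, the reaction energy in electronic energy between the minima at the two ends of the path at ωB97M-V/def2-TZVP//B3LYP-D3(BJ)/def2-SVP in the gas phase for the vinyl member, -1.5 kcal/mol, is higher than that for the hydroxy member, -3.4 kcal/mol.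

Which distance at the transition state goes along with the barrier here?

In this pair the lower barrier in electronic energy above the complex of the two partners at ωB97M-V/def2-TZVP//B3LYP-D3(BJ)/def2-SVP in the gas phase goes with the shorter N5-N8 distance at the transition state.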